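`C[N-:8][N+:3]#[C:6]c1ccc([N+](=O)[O-])cc1.OC[C:1]#[CH:5]>>C[n:8]1[n:3][c:6](-c2ccc([N+](=O)[O-])cc2)[cH:5][c:1]1CO`

`C[N-:8][N+:3]#[C:6]c1ccc([N+](=O)[O-])cc1.C[C:1]#[CH:5]>>C[n:8]1[n:3][c:6](-c2ccc([N+](=O)[O-])cc2)[cH:5][c:1]1C`

The two reactions shown share their class: either one, taken from left to right as drawn, is a 1,3-dipolar cycloaddition of a nitrile imine to an alkyne.

The nitrile imine is the same in both reactions: a chain of N8, N3 and C6, with a methyl group on N8 and a nitrophenyl ring on C6. The other partner has the same core each time, a terminal alkyne with C1 triple-bonded to C5 and a hydrogen on C5. So the left-hand side of each reaction holds two separate molecules, and the right-hand side holds one, a pyrazole whose five-membered ring runs through N8, N3, C6, C5 and C1.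

For both members, the right-hand side has two bonds that the left-hand side lacks: C6-C5 and N8-C1. No pair of bonded atoms comes apart, so no bond is gone outright. C6-N3 and C5-C1, each drawn triple on the left, are ring bonds on the right, and the formal charges on N8 and N3 are gone.

The one change from one member to the other is the group on C1: the hydroxymethyl member has a hydroxymethyl group there, and the methyl member has a methyl group. On the left-hand side, this group sits directly on the alkyne carbon C1, an atom whose bonds change. On the right-hand side, it sits on that same atom, now a ring carbon bonded to N8. The oxygen of the hydroxymethyl group stands two bonds away from C1.

Lower means more negative or less positive, and a lower member is named only where the two differ by more than 1.0 kcal/mol; only the medium changes; the reaction energies stay electronic and at B3LYP-D3(BJ)/def2-SVP; in the solvent model no structure is relaxed again: reactants and products stand as optimised in the gas phase; one definition serves both members: right-hand side less left-hand side, taken between the separate, relaxed molecules of the two sides.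

In the gas phase the reaction energy of the hydroxymethyl member is -117.4 kcal/mol and that of the methyl member -113.4 kcal/mol; the difference comes to 4.0 kcal/mol, and the lower value belongs to the hydroxymethyl member.

In a conductor-like polarizable continuum model of toluene, -116.2 kcal/mol is computed as the reaction energy of the hydroxymethyl member, -112.7 kcal/mol as that of the methyl member; the two differ by 3.5 kcal/mol, with the hydroxymethyl member the lower.

Run the methyl member's reaction forwards and the hydroxymethyl member's backwards, on paper: the energy of that exchange is the methyl member's reaction energy less the hydroxymethyl member's.

On going from the gas phase to the conductor-like model of toluene the reaction energy of the hydroxymethyl member shifts by +1.2 kcal/mol, the one of the methyl member by +0.7 kcal/mol: the difference goes from +4.0 kcal/mol to +3.5 kcal/mol, a change of 0.5 kcal/mol.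

The count for this class covers 114 pairs built from 136 reactions: the median sizes are 0.8 kcal/mol for the shift of a reaction energy and 0.3 kcal/mol for the change of a difference; in eight pairs out of ten the change stays at 0.7 kcal/mol or less; ranking is possible in the gas phase for 87 pairs: in the conductor-like model of toluene the ranking comes out the same in 83, opposite in none, too close to call in 4; this pair is part of that count.

In the case of one more pair from this class, take the difference in the conductor-like model of toluene to be its value in the gas phase: within 0.7 kcal/mol of that value eight times out of ten; the ranking is kept in 83 of 87 ranked pairs; the 0.3 kcal/mol of a difference compares with 0.8 kcal/mol for a reaction energy on its own: at least double; the counts compare one setting with the other and give no verdict on the continuum model.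

This pair: a change of 0.5 kcal/mol in the difference, within the 0.7 kcal/mol that covers eight pairs in ten; the hydroxymethyl member stays the lower member, in the gas phase and in the conductor-like model of toluene.

How often such an estimate holds was counted on some computed cases of the class; for further cases it may hold less often.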